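`C=C[N@H+:9]([O-:6])[CH2:2]C`

Two bonds have to change: C2-O6 forms and C2-N9 breaks. The whole step is `C=C[N@H+:9]([O-:6])[CH2:2]C>>C=C[NH:9][O:6][CH2:2]C`.

What do the drawn structures say about it? In the reactant `C=C[N@H+:9]([O-:6])[CH2:2]C` the nitrogen N9 carries a formal positive charge and holds four partners: a hydrogen, a vinyl group, the oxide oxygen O6 with its formal negative charge, and the methylene carbon C2 of an ethyl group. In the product `C=C[NH:9][O:6][CH2:2]C` the ethyl group sits on O6, N9 keeps its hydrogen and its vinyl group, and both formal charges are gone. O6 and N9 are bonded to each other on both sides of the arrow. The ethyl group therefore passes from one atom to its direct neighbour.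

Where were the structures found? The saddle point and the minima on both sides of it were optimised at B3LYP-D3(BJ)/def2-SVP in the gas phase; each other level is a single point on these geometries.

How are the energies counted? Throughout, what follows is electronic energy at B3LYP-D3(BJ)/def2-SVP in the gas phase wherever nothing else is named, with each barrier counted from the minimum at the reactant end of the path.

How far does the barrier of this step differ when the level is changed, and which way? How does the dispersion term of the geometry's own level enter?

The dispersion term is taken up at once: at B3LYP-D3(BJ)/def2-SVP, in electronic energy, the D3(BJ) dispersion term moves the barrier, counted from the minimum at the reactant end of the path, by 0.8 kcal/mol, which counts as about the same.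

What does the other change of level do? For this saddle point, going from B3LYP-D3(BJ)/def2-SVP to ωB97M-V/def2-TZVP//B3LYP-D3(BJ)/def2-SVP, in electronic energy in the gas phase, raises the barrier, counted from the minimum at the reactant end of the path, by 3.6 kcal/mol.

How high is the barrier itself at each of the three levels? For the passage of C2 from N9 to O6, the barrier in electronic energy above the minimum at the reactant end of the path in the gas phase, always with the saddle point and the minima on both sides as optimised at B3LYP-D3(BJ)/def2-SVP, comes to 54.1 kcal/mol at B3LYP-D3(BJ)/def2-SVP, 53.4 kcal/mol at B3LYP/def2-SVP and 57.7 kcal/mol at ωB97M-V/def2-TZVP.

What lies at the other end of the path? The geometry's own level yields a -20.6 kcal/mol reaction energy in electronic energy between the minima at the two ends of the path at B3LYP-D3(BJ)/def2-SVP in the gas phase. With the dispersion term left out, the calculation has a -21.5 kcal/mol reaction energy in electronic energy between the minima at the two ends of the path at B3LYP/def2-SVP//B3LYP-D3(BJ)/def2-SVP in the gas phase. The third level assigns the step a -15.7 kcal/mol reaction energy in electronic energy between the minima at the two ends of the path at ωB97M-V/def2-TZVP//B3LYP-D3(BJ)/def2-SVP in the gas phase.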